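`C[C:4]([CH:6]=[CH2:9])=[CH2:5].COC(=O)[CH:7]=[CH2:2]`

Two carbon-carbon bonds have to be made here: C9-C7 forms and C5-C2 forms. No bond is broken outright. C9-C6 drops to a single bond, C4-C5 drops to a single bond, C7-C2 drops to a single bond, and C6-C4 rises to a double bond.

Who brings which atoms? The diene `C[C:4]([CH:6]=[CH2:9])=[CH2:5]` carries a methyl group on C4 and offers its two methylene ends, C9 and C5. The second molecule, `COC(=O)[CH:7]=[CH2:2]`, has the ester group on C7 and a methylene end at C2. C9 joins the carbon that bears the ester, C5 joins the unsubstituted end, and the outcome is the cyclohexene `COC(=O)[C@@H:7]1[CH2:9][CH:6]=[C:4](C)[CH2:5][CH2:2]1`.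

What does the saddle point look like? The reacting atoms form a ring of six atoms there, with the diene s-cis and the approach exo. That geometry was optimised at B3LYP-D3(BJ)/def2-SVP in the gas phase, as were the minima on both sides. All further levels are single points on those structures.

How high is the barrier, and how does its value differ among these levels? A convention comes before any value: barriers are counted from the separated molecules; unless something else is named they are given in electronic energy, in the gas phase, at B3LYP-D3(BJ)/def2-SVP.

What does the change of basis set do while the functional is kept? In the calculation, set against B3LYP-D3(BJ)/def2-SVP, B3LYP-D3(BJ)/def2-TZVP//B3LYP-D3(BJ)/def2-SVP raises the barrier, counted from the separated molecules, by 3.5 kcal/mol, both in electronic energy in the gas phase.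

What of the two levels built on the next functional? With the basis set of the geometry, set against B3LYP-D3(BJ)/def2-SVP, PBE0-D3(BJ)/def2-SVP//B3LYP-D3(BJ)/def2-SVP lowers the barrier, counted from the separated molecules, by 2.0 kcal/mol, both in electronic energy in the gas phase. With the other basis set, set against B3LYP-D3(BJ)/def2-SVP, PBE0-D3(BJ)/def2-TZVP//B3LYP-D3(BJ)/def2-SVP moves the barrier, counted from the separated molecules, by 0.4 kcal/mol, which counts as about the same, both in electronic energy in the gas phase.

Two levels remain. For one of them, set against B3LYP-D3(BJ)/def2-SVP, ωB97X-D/def2-SVP//B3LYP-D3(BJ)/def2-SVP raises the barrier, counted from the separated molecules, by 4.1 kcal/mol, both in electronic energy in the gas phase. For the other, set against B3LYP-D3(BJ)/def2-SVP, M06-2X/def2-TZVP//B3LYP-D3(BJ)/def2-SVP raises the barrier, counted from the separated molecules, by 5.8 kcal/mol, both in electronic energy in the gas phase.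

Which heights stand behind these shifts? The geometry's own level yields a barrier of 11.0 kcal/mol in electronic energy above the separated molecules at B3LYP-D3(BJ)/def2-SVP in the gas phase. The single point next to it has a barrier of 14.5 kcal/mol in electronic energy above the separated molecules at B3LYP-D3(BJ)/def2-TZVP//B3LYP-D3(BJ)/def2-SVP in the gas phase. Then comes a barrier of 9.1 kcal/mol in electronic energy above the separated molecules at PBE0-D3(BJ)/def2-SVP//B3LYP-D3(BJ)/def2-SVP in the gas phase. Its partner shows a barrier of 11.5 kcal/mol in electronic energy above the separated molecules at PBE0-D3(BJ)/def2-TZVP//B3LYP-D3(BJ)/def2-SVP in the gas phase. The computed value after that is a barrier of 15.1 kcal/mol in electronic energy above the separated molecules at ωB97X-D/def2-SVP//B3LYP-D3(BJ)/def2-SVP in the gas phase. The series closes with a barrier of 16.9 kcal/mol in electronic energy above the separated molecules at M06-2X/def2-TZVP//B3LYP-D3(BJ)/def2-SVP in the gas phase.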